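Start with the groups around the reacting atoms in this step: `C1CCC(S[C:6]([O:8][CH2:1][CH:5]=[CH2:2])=[S:9])C1>>C1CCC(S[C:6](=[O:8])[S:9][CH2:2][CH:5]=[CH2:1])C1`. As drawn, from left to right, this step is a [3,3] rearrangement of an O-allylic thiono compound to the S-allylic thiolo compound, drawn as one step. What do you have on the left? A thiono compound: C6 carries a double bond to S9 and a single bond to O8, and O8 bears an allyl group through its methylene end, C1. C5 is the middle carbon of that group, and C2 is its other end, a methylene doubly bonded to C5. What else sits on C6? A further sulfur, and that sulfur bears a cyclopentyl ring of five carbons. And on the right? A thiolo compound. Which bond is new there? S9-C2 forms, so the allyl group is attached by the end that stood free on the left. Which bond is gone? O8-C1 breaks. You also see two drawn bonds at C6 change: C6-O8 rises to a double bond, and S9-C6 drops to a single bond. Inside the allyl group, C5-C2 drops to a single bond and C1-C5 rises to a double bond, which makes C1 the free methylene end on the right. Throughout this class one molecule becomes another; both reaction energies are taken between the reactant and the product, each at its lowest located minimum, the reactant side's energy being taken off the product side's; geometries, harmonic frequencies and energies are all computed at B3LYP-D3(BJ)/def2-SVP in the gas phase. This step has an electronic reaction energy of -18.1 kcal/mol; with zero-point energy it stands at -18.8 kcal/mol: a correction of -0.7 kcal/mol. Every vibration keeps some energy even at absolute zero, its zero-point energy; the number of molecules stays the same, so no free motion is traded for vibration: the correction comes from vibrations that have grown stiffer or softer. Class aside, over 14,077 computed steps in which one molecule becomes another, none larger than 26 non-hydrogen atoms, the correction has a median of 0.0 kcal/mol, and four in five lie between -0.9 kcal/mol and +1.8 kcal/mol; for any such step of a class not counted here the electronic reaction energy stands as the estimate; margin 1.8 kcal/mol. The 344 steps counted for this class have their median correction at -0.8 kcal/mol, and four in five of the corrections lie between -1.0 kcal/mol and -0.7 kcal/mol; the step told here stands at the upper end of that range. For a further step of the class: take 0.8 kcal/mol off its electronic reaction energy to obtain the one with zero-point energy; margin 0.2 kcal/mol (how far that range reaches from its median); neither margin says how accurate a reaction energy is at this level: each measures the spread of the correction. Here the rule by the count of molecules leaves -18.1 kcal/mol as it stands, and the calculation gives -18.8 kcal/mol: a gap of 0.7 kcal/mol, inside that rule's margin of 1.8 kcal/mol. By the class's rule the estimate is -18.1 kcal/mol less 0.8 kcal/mol, or -18.9 kcal/mol: a gap of 0.1 kcal/mol to the computed -18.8 kcal/mol, inside that rule's margin of 0.2 kcal/mol; on this step the class's rule is the closer of the two.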